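What happens to the bonds in the step `C[O:1][CH3:8].N/[CH:5]=[CH:6]\N>>C[O:1][C@H:5](N)[C@H:6](N)[CH3:8]`, and how far does its barrier move between two kinds of calculation? This step is classed by the bonds that change in it: a carbon-carbon bond forms, a carbon-oxygen bond forms, a carbon-oxygen bond breaks and a carbon-carbon double bond becomes a single bond; the other members are steps that start from two molecules, taken from a public data set and computed anew, that share this pattern. The class takes in which changing bonds share an atom and leaves out all else in a structure; in size the members go up to 10 non-hydrogen atoms. The alkene carbons C5 and C6 each carry one amino group and one hydrogen, and the double bond C6-C5 joins them. The two molecules are dimethyl ether and this alkene with an amino group on each carbon. The ether oxygen O1 bears two methyl groups, and the labelled one has C8 as its carbon. C8 carries three hydrogens and has O1 as its sole neighbour among the heavy atoms. C8-O1 breaks, which parts the ether into a methyl group and a methoxy group. C8-C6 forms, O1-C5 forms, and C6-C5 drops to a single bond. O1, C8, C6 and C5 are the reacting atoms, and at the saddle point they form a ring of four atoms. In the product, C5 bears the methoxy group, an amino group and a hydrogen, and C6 bears the methyl group of C8, an amino group and a hydrogen. As drawn, C5 and C6 are both stereocentres. On geometries from B3LYP-D3(BJ)/def2-SVP throughout: electronic energies in the gas phase, with barriers from the separated molecules. 83.5 kcal/mol at M06-2X/def2-TZVP, 79.9 kcal/mol at ωB97M-V/def2-TZVP: this step's barrier moves by -3.6 kcal/mol between the two. That move has a median of -2.8 kcal/mol in its class (179 steps computed alike) and runs from -4.1 kcal/mol to -1.7 kcal/mol in eight of ten: this step lies inside that span. For a next step of this class computed alike: add the class's median to the barrier at M06-2X/def2-TZVP and allow for 1.3 kcal/mol: in eight of ten or more of these steps the sum lay that near the barrier at ωB97M-V/def2-TZVP. With nothing added this step's barriers at M06-2X/def2-TZVP and at ωB97M-V/def2-TZVP lie 3.6 kcal/mol apart; the class's median added gives a sum of 80.7 kcal/mol, 0.8 kcal/mol away: within the allowance. The 179 steps counted include this step.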